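`Clc1ccccc1[C:9]#[N+:7][O-:4].FC(F)(F)[C:3]#[CH:6]>>FC(F)(F)[c:3]1[c:9](-c2ccccc2Cl)[n:7][o:4][cH:6]1`

`Clc1ccccc1[C:9]#[N+:7][O-:4].C[C:3]#[CH:6]>>C[c:3]1[c:9](-c2ccccc2Cl)[n:7][o:4][cH:6]1`

One class holds both reactions shown: taken from left to right as drawn, either one is a 1,3-dipolar cycloaddition of a nitrile oxide to an alkyne.

The single change between the two structures is the group on C3: a trifluoromethyl group in the trifluoromethyl member, a methyl group in the methyl member. On the left-hand side of each reaction stand two separate molecules. One is the nitrile oxide, a chain of C9, N7 and O4 with an ortho-chlorophenyl group on C9, a formal positive charge on N7 and a formal negative charge on O4. The other is the alkyne, in which C3 is triply bonded to C6 and C6 carries a hydrogen. On the right-hand side stands one molecule, with a five-membered ring of C3, C9, N7, O4 and C6 and no formal charges. The right-hand side has two bonds that the left-hand side lacks: C9-C3, between the nitrile oxide carbon and the alkyne carbon that bears the varied group, and O4-C6, between the oxygen and the alkyne carbon that bears the hydrogen. No connection between two atoms is gone: C9-N7 and C3-C6, each triple on the left-hand side, are double bonds of the ring on the right-hand side. The varied group is bonded directly to C3 on both sides, so it sits on an atom whose bonds change: at one end of the triple bond on the left-hand side, and on the ring atom between C9 and C6 on the right-hand side.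

Lower means more negative or less positive, and a lower member is named only where the two differ by more than 1.0 kcal/mol; one definition serves both members: right-hand side less left-hand side, taken between the separate, relaxed molecules of the two sides; reactants and products keep the structures optimised at B3LYP-D3(BJ)/def2-SVP, at whichever level their energy is computed; the four reaction energies are electronic energies, computed for the gas phase.

Taken at B3LYP-D3(BJ)/def2-SVP, the reaction energy is -83.2 kcal/mol in the trifluoromethyl member's case and -77.4 kcal/mol in the methyl member's: a difference of 5.8 kcal/mol, and the trifluoromethyl member lies lower.

The trifluoromethyl member has a reaction energy of -87.2 kcal/mol at ωB97M-V/def2-TZVP, the methyl member one of -81.2 kcal/mol: a difference of 6.0 kcal/mol, and the trifluoromethyl member lies lower.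

The methyl member's reaction energy less the trifluoromethyl member's equals the energy of an exchange on paper, in which the methyl member's reaction runs forwards and the trifluoromethyl member's backwards.

The trifluoromethyl member's reaction energy shifts by -4.0 kcal/mol between B3LYP-D3(BJ)/def2-SVP and ωB97M-V/def2-TZVP; the methyl member's shifts by -3.8 kcal/mol; the difference was +5.8 kcal/mol and becomes +6.0 kcal/mol: a change of 0.2 kcal/mol.

From 172 reactions of this class 245 pairs were formed and counted: this change of level shifts a reaction energy by 3.2 kcal/mol and the difference within a pair by 0.5 kcal/mol, median sizes; in eight pairs out of ten the difference changes by at most 1.1 kcal/mol; for the 156 pairs that can be ranked at B3LYP-D3(BJ)/def2-SVP, the ranking at ωB97M-V/def2-TZVP is the same in 135, reversed in none and too close to call in 21; the pairs counted for the class include this pair.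

If a further pair from the class is to be judged, estimate the difference at ωB97M-V/def2-TZVP by the one at B3LYP-D3(BJ)/def2-SVP; eight times out of ten the two lie within 1.1 kcal/mol; in 135 of the 156 ranked pairs the lower member stays the same; a difference changes by 0.5 kcal/mol in the median, a reaction energy on its own shifts by 3.2 kcal/mol: at least twice as much; what is measured is the change of level, not the error of either level.

In this pair the difference changes by 0.2 kcal/mol, within the rule's 1.1 kcal/mol; and the trifluoromethyl member keeps the lower reaction energy from B3LYP-D3(BJ)/def2-SVP to ωB97M-V/def2-TZVP.

How often such an estimate holds was counted on some computed cases of the class; for further cases it may hold less often.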